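`C[n:4]1[n:2][n:6][c:8](-c2ccccc2C2CC2)[n:7]1>>C[N-:4][N+:7]#[C:8]c1ccccc1C1CC1.[N:2]#[N:6]`

`C[n:4]1[n:2][n:6][c:8](-c2ccccc2-c2ccccc2)[n:7]1>>C[N-:4][N+:7]#[C:8]c1ccccc1-c1ccccc1.[N:2]#[N:6]`

Read from left to right, both reactions drawn here are of one class: each is a loss of dinitrogen from a 2-substituted tetrazole to a nitrile imine.

In the cyclopropyl member and the phenyl member alike, the core is the same: a tetrazole ring with a methyl group on N4 and a benzene ring on C8. The tetrazole ring has five atoms, four nitrogens and one carbon. Going round it from the methyl-bearing nitrogen you meet N4, N2, N6, C8 and N7, and N7 is bonded to N4. The bond changes are also the same in both members: two ring bonds break, C8-N6 and N4-N2. This frees N2 and N6 as a pair, and they leave as dinitrogen, with N2-N6 drawn as a triple bond in that product. The other product is the nitrile imine, an open chain running from the methyl group through N4 and N7 to C8. As drawn, N4 carries a negative charge, N7 a positive charge, and C8-N7 is a triple bond. C8 keeps its benzene ring.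

The one group that differs sits on that benzene ring, on the carbon next to the ring carbon bonded to C8. The cyclopropyl member has a cyclopropyl group there, a carbon ring of three atoms. The phenyl member has a phenyl group there, a second benzene ring. This group stands neither on an atom that loses a bond nor next to one: it lies further off, with two benzene ring carbons between it and C8.

At 1.0 kcal/mol or less a gap counts as too close to call; the kind of energy and the medium stay the same throughout: electronic energy, in the gas phase; both members' barriers are counted from the reactant at its lowest located minimum; the geometries come from B3LYP-D3(BJ)/def2-SVP for both levels.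

The cyclopropyl member comes to a barrier of 42.7 kcal/mol at B3LYP/def2-SVP, the phenyl member to one of 42.1 kcal/mol: the two lie 0.6 kcal/mol apart, too close to call.

For the cyclopropyl member the barrier at B3LYP-D3(BJ)/def2-SVP is 42.8 kcal/mol, for the phenyl member it is 41.6 kcal/mol, a gap of 1.2 kcal/mol with the phenyl member as the lower.

The change from B3LYP/def2-SVP to B3LYP-D3(BJ)/def2-SVP moves the cyclopropyl member's barrier by +0.1 kcal/mol and the phenyl member's by -0.5 kcal/mol: the gap (the phenyl member's barrier less the cyclopropyl member's) goes from -0.6 kcal/mol to -1.2 kcal/mol and so moves by 0.6 kcal/mol.

For the 46 pairs counted in this class, which 46 reactions make up, a barrier's move has a median size of 0.3 kcal/mol, a gap's move one of 0.2 kcal/mol, and eight of ten gaps move by no more than 0.4 kcal/mol; the order that is called at B3LYP/def2-SVP, in 25 pairs, stands at B3LYP-D3(BJ)/def2-SVP in 23, is turned round in none and is too close to call in 2; the count takes in this pair too.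

Should a further pair of this class come up, what the gap is at B3LYP/def2-SVP serves as the estimate at B3LYP-D3(BJ)/def2-SVP, and eight of ten stay within 0.4 kcal/mol of that; a barrier by itself moves by 0.3 kcal/mol in the median, more than a gap (0.2 kcal/mol) but less than twice as far; how true either level is lies outside these numbers.

Here the gap moves by 0.6 kcal/mol, which is beyond the allowance of 0.4 kcal/mol; at B3LYP/def2-SVP the two are too close to call; at B3LYP-D3(BJ)/def2-SVP the phenyl member has the lower barrier.

How often such an estimate holds was counted on some computed cases of the class; for further cases it may hold less often.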